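Bromo member: `CC[C:1](C(=O)OC)=[N+:7]=[N-:8].Br[C:6]#[CH:9]>>CC[C@@:1]1(C(=O)OC)[N:7]=[N:8][CH:9]=[C:6]1Br`. Methyl member: `CC[C:1](C(=O)OC)=[N+:7]=[N-:8].C[C:6]#[CH:9]>>CC[C@@:1]1(C(=O)OC)[N:7]=[N:8][CH:9]=[C:6]1C`. As drawn, from left to right, either reaction is a 1,3-dipolar cycloaddition of a diazo compound to an alkyne.

Same in both: the diazo partner. C1 carries an ethyl group and a methyl ester group and is double-bonded to N7, which is double-bonded to the terminal N8; N7 has the formal plus charge and N8 the formal minus. Same too: the reacting atoms of the alkyne, C6 triple-bonded to C9, with a hydrogen on C9. Two bonds form in both reactions: C1-C6 and N8-C9. Nothing breaks as drawn. C1-N7 drops to a single bond and C6-C9 drops to a double bond. The one group that differs is the substituent on C6: a bromine atom in the bromo member, a methyl group in the methyl member. C6 is itself a reacting atom, and the varied group sits directly on it, on an atom that gains a bond. Note to self: this methyl is the one on the alkyne, separate from the methyl of the ester on C1. Each product is a five-membered ring running C1, N7, N8, C9, C6, with a nitrogen-nitrogen double bond and a double bond between C9 and C6. C1 is a ring carbon bearing the ethyl group and the ester group. The bromo member's ring has bromine on C6, the methyl member's ring a methyl group there.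

Both members' barriers are counted from the separated molecules; both levels use one set of geometries, optimised at B3LYP-D3(BJ)/def2-SVP; all barriers here are electronic energies in the gas phase; no lower barrier is named where the two lie within 1.0 kcal/mol. At B3LYP-D3(BJ)/def2-SVP, the bromo member has a barrier of 12.3 kcal/mol and the methyl member one of 14.8 kcal/mol; between the two lies a gap of 2.5 kcal/mol, the bromo member being the lower. The bromo member comes to a barrier of 15.3 kcal/mol at B3LYP-D3(BJ)/def2-TZVP, the methyl member to one of 18.1 kcal/mol, a gap of 2.8 kcal/mol with the bromo member as the lower. The barriers move by +3.0 kcal/mol for the bromo member and by +3.3 kcal/mol for the methyl member between B3LYP-D3(BJ)/def2-SVP and B3LYP-D3(BJ)/def2-TZVP; the gap, the methyl member's barrier less the bromo member's, goes from +2.5 kcal/mol to +2.8 kcal/mol: a move of 0.3 kcal/mol. For the 407 pairs counted in this class, which 380 reactions make up, barriers move by 2.5 kcal/mol in the median, gaps by 0.4 kcal/mol, each taken without its sign; in eight of ten pairs the gap moves by 1.0 kcal/mol at most; the order that is called at B3LYP-D3(BJ)/def2-SVP, in 282 pairs, stands at B3LYP-D3(BJ)/def2-TZVP in 247, is turned round in 1 and is too close to call in 34; this pair is one of those counted. Where a further pair of the class comes in, take the gap at B3LYP-D3(BJ)/def2-SVP as the estimate of the gap at B3LYP-D3(BJ)/def2-TZVP, usually to within 1.0 kcal/mol; a single barrier is another matter: its median move, 2.5 kcal/mol, is at least twice the gap's, 0.4 kcal/mol; the 1.0 kcal/mol comes from the spread of the gaps' moves and says nothing of the error of either level. This pair's own move of the gap, 0.3 kcal/mol, lies within the 1.0 kcal/mol that covers eight cases of ten; and the order stands: the lower barrier is the bromo member's at B3LYP-D3(BJ)/def2-SVP and at B3LYP-D3(BJ)/def2-TZVP.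

How often such an estimate holds was counted on some computed cases of the class; for further cases it may hold less often.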